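Drawn in `C[N:3]=[C:4]=[N:1]c1ccccn1.C[C:5](=[O:6])[OH:7]>>C/[N:3]=[C:4](/[NH:1]c1ccccn1)[O:6][C:5](C)=[O:7]`, a methyl group sits on N3 and a pyridine ring sits on N1, bonded through the ring carbon next to the ring nitrogen; C4 stands between these two nitrogens, double-bonded to each. The step drawn here, read from left to right, is an addition of a carboxylic acid to a carbodiimide over a ring of six, giving the O-acylisourea. The partner is acetic acid: C5 bears a methyl group, a double bond to O6 and a single bond to O7, and O7 carries H7. Two bonds form and one breaks. O7-H7 breaks, H7 goes over to N1, and N1-H7 forms. C4-O6 forms, and the oxygen that binds to C4 is the carbonyl oxygen O6, the one that carried no hydrogen in the acid. N1-C4 drops to a single bond. O6-C5 drops to a single bond, and C5-O7 rises to a double bond. What is new in `C/[N:3]=[C:4](/[NH:1]c1ccccn1)[O:6][C:5](C)=[O:7]`: C4 carries O6 beside its two nitrogens, and N1 carries the former H7 beside C4 and the pyridine ring. Both barriers are electronic energies in the gas phase, counted from the separated molecules, on geometries from B3LYP-D3(BJ)/def2-SVP. This step's barrier reads 2.3 kcal/mol at B3LYP-D3(BJ)/def2-SVP and 7.3 kcal/mol at B3LYP-D3(BJ)/def2-TZVP, a move by +5.0 kcal/mol. The median move among 53 steps of its class computed alike is +5.5 kcal/mol; eight of ten of those steps lie between +5.0 kcal/mol and +6.2 kcal/mol: this step lies at the lower edge of that span. What carries over to a next step computed alike is the barrier at B3LYP-D3(BJ)/def2-SVP plus the class's median, with an allowance of 0.7 kcal/mol, as an estimate of the barrier at B3LYP-D3(BJ)/def2-TZVP: no fewer than eight of ten counted steps lay within the allowance. By themselves this step's two barriers differ by 5.0 kcal/mol; the sum with the median, 7.8 kcal/mol, is 0.5 kcal/mol off, within the allowance. This step does not belong to the 53 steps counted.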